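`O=[N+]([O-])c1cccc([C@@H:2]2[CH:5]=[CH:6][CH2:4][S:3]2(=O)=O)c1`

C2 is where I look first. In `O=[N+]([O-])c1cccc([C@@H:2]2[CH:5]=[CH:6][CH2:4][S:3]2(=O)=O)c1` it carries a hydrogen and a benzene ring, and that ring bears a nitro group meta to C2. C2 is also bonded to S3 and to C5. S3 holds two oxygens and is bonded to C4, a methylene. C5 and C6 share the ring's double bond. The ring has five atoms: C2, C5, C6, C4 and S3.

Now I count what must change. S3 has to leave with its two oxygens as `O=[S:3]=O`. Two bonds break: C2-S3 and C4-S3. C2-C5 rises to a double bond. C6-C4 rises to a double bond. C5-C6 drops to a single bond. What remains is a chain of four carbons, with the aryl group on C2.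

Next, the fork. Both paths carry the same bond changes, and the names tell them apart. The E-alkene path runs `O=[N+]([O-])c1cccc([C@@H:2]2[CH:5]=[CH:6][CH2:4][S:3]2(=O)=O)c1>>O=[N+]([O-])c1cccc(/[CH:2]=[CH:5]/[CH:6]=[CH2:4])c1.O=[S:3]=O`. The Z-alkene path runs `O=[N+]([O-])c1cccc([C@H:2]2[CH:5]=[CH:6][CH2:4][S:3]2(=O)=O)c1>>O=[N+]([O-])c1cccc(/[CH:2]=[CH:5]\[CH:6]=[CH2:4])c1.O=[S:3]=O`. On the E-alkene path the aryl group and C6 end on opposite sides of C2-C5. On the Z-alkene path they end on the same side. The two reactants as drawn differ only in their handedness at C2: they are mirror images, and either enantiomer can take either path.

What should the structures say before any energy comes in? The forecaster pictured the aryl group swinging outward on the way to the E-alkene. It pictured the same group swinging inward on the way to the Z-alkene. The forecaster reasoned that the outward swing would let the ring conjugate with the forming C2-C5 double bond. It reasoned that the inward swing would push the ring toward C4 and the oxygens of the leaving sulfur dioxide. It thought that the remote nitro group would act on both paths alike. The forecaster judged that the difference would come from the room the aryl group needs. The forecaster expected that the E-alkene path would have the lower barrier. It also guessed a size for the gap between the two barriers.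

Barriers are counted from the reactant at its lowest located minimum; unless something else is named they are given in electronic energy, in the gas phase, at ωB97M-V/def2-TZVP//B3LYP-D3(BJ)/def2-SVP. On the two barriers, the blind forecast that the E-alkene path would have the lower barrier holds: the barrier in electronic energy above the reactant at its lowest located minimum at ωB97M-V/def2-TZVP//B3LYP-D3(BJ)/def2-SVP in the gas phase on the Z-alkene path, 34.5 kcal/mol, is higher than that on the E-alkene path, 30.0 kcal/mol. The blind forecast of 3.0 kcal/mol for the gap by which the E-alkene path would lie below the other, both barriers taken in electronic energy above the reactant at its lowest located minimum at ωB97M-V/def2-TZVP//B3LYP-D3(BJ)/def2-SVP in the gas phase, came out 1.5 kcal/mol too small, which counts as a hit.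

I settle the fork now. The E-alkene path is favoured over the Z-alkene path, of the paths computed, and the barrier in electronic energy above the reactant at its lowest located minimum at ωB97M-V/def2-TZVP//B3LYP-D3(BJ)/def2-SVP in the gas phase of the Z-alkene path lies 4.5 kcal/mol above that of the E-alkene path.

The two sides of each reaction come next. Each path ends in a diene and `O=S=O`. In the calculation, the reaction energy in electronic energy between the separate, relaxed molecules of the two sides at ωB97M-V/def2-TZVP//B3LYP-D3(BJ)/def2-SVP in the gas phase on the Z-alkene path, 15.4 kcal/mol, is higher than that on the E-alkene path, 13.3 kcal/mol.

Now the saddle points. I want to know where each one stands between the ring and the diene. I need a yardstick for that: by bond order is meant the Wiberg bond order in the IAO basis, at B3LYP-D3(BJ)/def2-SVP. The transition state is central in both paths. Then I take the two breaking bonds, C2-S3 and C4-S3, and set one path beside the other. The two paths are about the same in the mean share of their change in bond order that the two breaking bonds have made, the share of its change in bond order that C2-S3 has made, the share of its change in bond order that C4-S3 has made and the synchronicity, all at the transition state.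

One comparison remains for me to read. As computed, the barrier in electronic energy above the reactant at its lowest located minimum at B3LYP-D3(BJ)/def2-SVP in the gas phase on the Z-alkene path, 19.3 kcal/mol, is higher than that on the E-alkene path, 16.4 kcal/mol.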